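When the 4-chlorophenyl group on an azide gives way to the 4-cyanophenyl group, what becomes of the barrier to cycloaddition with an alkene that carries a methoxy group, and of the transition state at its top? The 4-chlorophenyl member is drawn as `Clc1ccc([N:4]=[N+:1]=[N-:7])cc1.CO/[CH:9]=[CH:2]/C>>CO[C@@H:9]1[N:4](c2ccc(Cl)cc2)[N:1]=[N:7][C@H:2]1C`, and the 4-cyanophenyl member starts from `N#Cc1ccc([N:4]=[N+:1]=[N-:7])cc1` with the same partner, `C/[CH:2]=[CH:9]/OC`. In both, C9 carries the methoxy group, C2 carries the methyl group, and N4 is the azide nitrogen bonded to the aryl ring. Two bonds form, N4-C9 and N7-C2, and a ring of five atoms closes. The change therefore sits on N4, an atom that gains a bond: the aryl group attached there differs, while the chlorine atom or cyano group itself stands on the ring carbon opposite the one bonded to N4.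

Two questions are open. How high is the barrier in each member? And how do N4-C9, at the atom carrying the change, and N7-C2, at the terminal nitrogen, compare at each transition state?

Energies are given in electronic energy at ωB97M-V/def2-TZVP//B3LYP-D3(BJ)/def2-SVP in the gas phase and a barrier is counted from the separated molecules, unless something else is named. For the barrier, going from the 4-chlorophenyl member to the 4-cyanophenyl member lowers the barrier in electronic energy above the separated molecules at ωB97M-V/def2-TZVP//B3LYP-D3(BJ)/def2-SVP in the gas phase by 1.3 kcal/mol, from 19.1 kcal/mol to 17.8 kcal/mol.

Attention now moves to the transition states themselves. The bond orders are of Wiberg's kind, in the IAO basis, at B3LYP-D3(BJ)/def2-SVP. The bond at the changed atom is taken up with its partner N7-C2. At the transition state of the 4-chlorophenyl member, N4-C9 is less advanced than N7-C2, and N7-C2 is further along than N4-C9 at the transition state of the 4-cyanophenyl member.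

How far has each bond come in the two members, and how evenly do the two change? The two members are about the same in the mean share of their change in bond order that the two forming bonds have made, the share of its change in bond order that N4-C9 has made, the share of its change in bond order that N7-C2 has made and the synchronicity, all at the transition state. Along the reaction path, the transition state is early in both members.

Where does the step end, once the ring has closed? The reaction energy in electronic energy between the separate, relaxed molecules of the two sides at ωB97M-V/def2-TZVP//B3LYP-D3(BJ)/def2-SVP in the gas phase for the 4-chlorophenyl member, -34.2 kcal/mol, and that for the 4-cyanophenyl member, -34.9 kcal/mol, are about the same.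

A second view of the two barriers closes the comparison, and in it the barrier in electronic energy above the separated molecules at B3LYP-D3(BJ)/def2-SVP in the gas phase for the 4-cyanophenyl member, 10.8 kcal/mol, is lower than that for the 4-chlorophenyl member, 12.2 kcal/mol.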